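Which bonds have to be made and broken in `C[Si](C)(C)[C:3](=[O:6])[CH:2]=[C:7]=[O:1].[CH:4]#[CH:5]>>C[Si](C)(C)[c:3]1[o:6][cH:4][cH:5][c:7](=[O:1])[cH:2]1`, and what stands at each reacting atom?

As drawn, from left to right, this step is a [4+2] cycloaddition of an alpha-oxoketene with an alkyne to a 4H-pyran-4-one.

Two bonds have to be made, O6-C4 and C7-C5, and no bond has to be broken; every other change lies in the order of bonds already present. The alpha-oxoketene holds a chain of four reacting atoms: O6, C3, C2 and C7. O6 is the oxygen of a ketone carbonyl group, doubly bonded to C3. C3 bears the trimethylsilyl group and no hydrogen. C2 bears one hydrogen and links C3 to C7. C7 is the ketene carbon, doubly bonded to C2 and to O1, and it bears no hydrogen. The alkyne carries no substituent: its two reacting atoms, C4 and C5, are joined by a triple bond, and each bears one hydrogen.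

The ends of the chain meet the ends of the alkyne: O6 bonds to C4, and C7 bonds to C5. Within the chain, C3-C2 rises to a double bond, O6-C3 drops to a single bond, and C2-C7 drops to a single bond. In the alkyne part, C4-C5 drops to a double bond. C7-O1 is drawn as a double bond on both sides of the arrow, and O1 takes no new partner. The silicon atom and its three methyl groups are the same on both sides. The product holds one new ring, six-membered, closed by the two new bonds, with O6 as its ring oxygen, O1 outside the ring on C7, and the trimethylsilyl group on C3.

Both barriers count from the separated molecules, at B3LYP-D3(BJ)/def2-SVP, with geometries and harmonic frequencies of that level, as ideal gases at 298.15 K and 1 atm each; in this class two molecules meet at the saddle point. From electronic to Gibbs free energy a barrier adds three changes: zero-point energy, thermal enthalpy, and entropy times minus the temperature. The barrier goes from 13.7 kcal/mol in electronic energy to 25.1 kcal/mol in free energy: by +11.4 kcal/mol. The entropy term alone comes to +11.1 kcal/mol: at the saddle point two molecules move as one unit, and free motion has turned into vibration. 239 reactions of the class are counted: their median correction is +12.7 kcal/mol, and four of five run from +11.4 kcal/mol to +13.9 kcal/mol; here it lies at the lower end of that range. For a further reaction of the class: its electronic barrier plus 12.7 kcal/mol, margin 1.3 kcal/mol: enough in at least four of five counted reactions. Here: 26.4 kcal/mol by the sum, 25.1 kcal/mol by the calculation: 1.3 kcal/mol apart, inside the margin. This step's electronic barrier is better taken from ωB97M-V/def2-TZVP, which on the same geometries gives 21.7 kcal/mol.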